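`C[C:10]1=[CH:2][CH:3]=[C:1](F)[CH2:5][S:7](=O)(=O)[CH2:6]1`

The ring as drawn is seven-membered. It holds one sulfur, S7, which carries two oxygens and is flanked by two methylene carbons, C5 and C6. Each of these carbons has a substituted neighbour in the ring. C5 is bonded to C1, which bears the fluorine; C6 is bonded to C10, which bears the methyl group. Between C1 and C10 lie C2 and C3, each carrying one hydrogen, and the ring as drawn holds the double bonds C2-C10 and C1-C3. The two carbons bonded to S7 therefore stand in different surroundings: one is next to the fluorine-bearing carbon, the other next to the methyl-bearing carbon.

The step as drawn is `C[C:10]1=[CH:2][CH:3]=[C:1](F)[CH2:5][S:7](=O)(=O)[CH2:6]1>>C[C:10](/[CH:2]=[CH:3]\[C:1](F)=[CH2:5])=[CH2:6].O=[S:7]=O`. The step drawn here, read from left to right, is a cheletropic loss of sulfur dioxide from a 2,7-dihydrothiepine 1,1-dioxide to a hexa-1,3,5-triene whose middle double bond is cis along the chain.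

Comparing the two sides, C5-S7 and C6-S7 break, and S7 leaves with its two oxygens as sulfur dioxide. C5-C1, C3-C2 and C10-C6 each rise to a double bond, and C1-C3 and C2-C10 each drop to a single bond. The fluorine stays on C1 and the methyl group on C10. The structures settle which bonds change. They leave open how those changes are spaced along the path, where the transition state lies and how high it stands.

Two conventions apply from here on. Unless something else is named, barriers are counted from the minimum at the reactant end of the path and given in electronic energy, in the gas phase, at B3LYP-D3(BJ)/def2-SVP. Bond orders are Wiberg bond orders in the IAO basis and charges are IAO charges. The path has a single stage.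

Do C5-S7 and C6-S7 change together, or one after the other? Along the path C5-S7 changes before C6-S7. In figures, C5-S7 has made half of its change by 36% of the stretch of the path in which the bonds change, and C6-S7 has made half of its change by 54% of that stretch.

On the path itself the atoms to watch are S7, C5 and C6. Once 50% of the stretch of the path in which the bonds change lies behind, the electronic energy at B3LYP-D3(BJ)/def2-SVP in the gas phase has come to 19.9 kcal/mol above the minimum at the reactant end of the path; C5-S7 measures 2.53 Å (bond order 0.20), C6-S7 measures 2.12 Å (0.44).

Where does the transition state lie? 52% of the stretch of the path in which the bonds change lies before the transition state, and judged by how far the bond changes have come, the transition state is late.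

How high does it stand? The calculation gives a barrier that comes to 19.9 kcal/mol above the minimum at the reactant end of the path, in electronic energy at B3LYP-D3(BJ)/def2-SVP in the gas phase. Beside it stands a barrier that comes to 37.3 kcal/mol above the minimum at the reactant end of the path, in electronic energy at ωB97M-V/def2-TZVP//B3LYP-D3(BJ)/def2-SVP in the gas phase.

Which of C5-S7 and C6-S7 has come further at the transition state? C5-S7 is further along than C6-S7 at the transition state.

S7 and its two carbon neighbours remain the atoms to look at. Once 98% of the stretch of the path in which the bonds change lies behind, the electronic energy at B3LYP-D3(BJ)/def2-SVP in the gas phase has come to 13.4 kcal/mol above the minimum at the reactant end of the path; C5-S7 measures 2.95 Å (bond order 0.03), C6-S7 measures 2.68 Å (0.10). From the point at 98% of that stretch the energy has 3.0 kcal/mol yet to fall to the minimum at the product end of the path. The step has a reaction energy that comes to 10.4 kcal/mol between the minima at the two ends of the path, in electronic energy at B3LYP-D3(BJ)/def2-SVP in the gas phase. B3LYP-D3(BJ)/def2-SVP puts this step's reaction energy too low: on the same geometries ωB97M-V/def2-TZVP gives +20.5 kcal/mol.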